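`Cl[C:6]1=[CH:3][CH:4]=[CH:8]C1.O=C[CH:9]=[CH2:1]`

Two carbon-carbon bonds have to be made here: C6-C1 forms and C8-C9 forms. The diene `Cl[C:6]1=[CH:3][CH:4]=[CH:8]C1` brings C6, which carries the chlorine, and C8 at the other end of its diene unit. The partner `O=C[CH:9]=[CH2:1]` brings the methylene end C1 and C9, the carbon next to the aldehyde group. Within the diene, C6-C3 drops to a single bond, C4-C8 drops to a single bond, and C3-C4 rises to a double bond. In the aldehyde partner, C1-C9 drops to a single bond. The product is the bicycle `O=C[C@@H:9]1[C@H:8]2C[C@:6](Cl)([CH:3]=[CH:4]2)[CH2:1]1`. At the transition state the reacting atoms form a ring of six atoms, endo, with the aldehyde partner s-cis.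

How high is the barrier? And how does the answer depend on which kind of energy is quoted, and on the method used?

A convention is needed before any energy: unless something else is named, an energy here is an electronic energy at ωB97M-V/def2-TZVP on geometries from B3LYP-D3(BJ)/def2-SVP in the gas phase, and a barrier is counted from the separated molecules. For this saddle point the calculation gives a barrier in electronic energy above the separated molecules at ωB97M-V/def2-TZVP//B3LYP-D3(BJ)/def2-SVP in the gas phase that comes to 13.1 kcal/mol.

Now the kinds of energy. With vibrations at rest counted in, the result is a barrier in electronic energy with zero-point energy above the separated molecules at ωB97M-V/def2-TZVP//B3LYP-D3(BJ)/def2-SVP in the gas phase that comes to 15.1 kcal/mol. Next comes a barrier in enthalpy above the separated molecules at ωB97M-V/def2-TZVP//B3LYP-D3(BJ)/def2-SVP in the gas phase that comes to 14.2 kcal/mol. The step to free energy yields a barrier in free energy (harmonic, 1 atm) above the separated molecules at ωB97M-V/def2-TZVP//B3LYP-D3(BJ)/def2-SVP in the gas phase that comes to 28.2 kcal/mol. With the soft vibrations treated separately, one obtains a barrier in free energy (low modes after Grimme, 1 atm) above the separated molecules at ωB97M-V/def2-TZVP//B3LYP-D3(BJ)/def2-SVP in the gas phase that comes to 28.5 kcal/mol. The standard state of a free energy for dissolved species is a fixed reference concentration of each species, in place of a fixed reference pressure of a gas. Quoted that way, the saddle point has a barrier in free energy (low modes after Grimme, 1 M) above the separated molecules at ωB97M-V/def2-TZVP//B3LYP-D3(BJ)/def2-SVP in the gas phase that comes to 26.6 kcal/mol.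

What do other methods make of the same geometries? Side by side, keeping the structures of the saddle point and of the minima on both sides as B3LYP-D3(BJ)/def2-SVP gave them, the barrier in electronic energy above the separated molecules in the gas phase is 7.1 kcal/mol at B3LYP-D3(BJ)/def2-SVP, 12.7 kcal/mol at M06-2X/def2-TZVP, 13.1 kcal/mol at ωB97X-D/6-311+G(d,p), 15.4 kcal/mol at ωB97X-D/def2-TZVP and 13.1 kcal/mol at ωB97M-V/def2-TZVP. Against the method of the geometry itself, going from B3LYP-D3(BJ)/def2-SVP to M06-2X/def2-TZVP//B3LYP-D3(BJ)/def2-SVP, in electronic energy in the gas phase, raises the barrier, counted from the separated molecules, by 5.6 kcal/mol. Likewise, going from B3LYP-D3(BJ)/def2-SVP to ωB97X-D/6-311+G(d,p)//B3LYP-D3(BJ)/def2-SVP, in electronic energy in the gas phase, raises the barrier, counted from the separated molecules, by 6.0 kcal/mol. With the other basis set, going from B3LYP-D3(BJ)/def2-SVP to ωB97X-D/def2-TZVP//B3LYP-D3(BJ)/def2-SVP, in electronic energy in the gas phase, raises the barrier, counted from the separated molecules, by 8.2 kcal/mol.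

What does a surrounding solvent model do? For the polar medium, going from the gas phase to the SMD (solvation model based on density) continuum model of acetonitrile at B3LYP-D3(BJ)/def2-SVP, in electronic energy, moves the barrier, counted from the separated molecules, by 0.7 kcal/mol, which counts as about the same. For the other medium, going from the gas phase to the SMD (solvation model based on density) continuum model of toluene at B3LYP-D3(BJ)/def2-SVP, in electronic energy, moves the barrier, counted from the separated molecules, by 0.9 kcal/mol, which counts as about the same.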